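Take the reaction as drawn, and look at the groups on its reacting atoms: `CO/[C:8](=[N:3]\C)[N-:7][N+:4]#[C:2]c1cccc(F)c1>>CO[c:8]1[n:3](C)[c:2](-c2cccc(F)c2)[n:4][n:7]1`. The step drawn here, read from left to right, is a ring closure of an N-imidoyl nitrile imine to a 4H-1,2,4-triazole.

What sits on C2? A phenyl ring with a fluorine meta to the point of attachment, and on the other side of C2 stands N4, joined to it by a triple bond. What sits on N3? A methyl group, and N3 is joined by a double bond to C8, which also carries a methoxy group. C8 has a third partner, N7, the nitrogen with the formal negative charge; N7 is bonded to N4, which bears the formal positive charge. The reactant is an open chain running C2, N4, N7, C8, N3, with the fluorophenyl group at one end and the methyl group at the other, and it is neutral overall.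

And the product? It is a five-membered ring of three nitrogens and two carbons, drawn with no formal charges. Which bond is new? C2-N3, the link between the two ends of the chain, and it closes the ring. Which bond is gone? None. The bond orders in the drawing are another matter. C2-N4 is triple on the reactant side and double on the product side. C8-N3 drops to a single bond. N7-C8 rises to a double bond. In the product, N3 is bonded to C2, C8 and the methyl carbon.

A reaction energy is the difference between the reactant and the product, each at its lowest located minimum; the energies are electronic, in the gas phase; one set of geometries, optimised at B3LYP-D3(BJ)/def2-SVP, serves both levels. This step's reaction energy reads -55.2 kcal/mol at M06-2X/def2-TZVP and -59.0 kcal/mol at ωB97M-V/def2-TZVP, a shift of -3.8 kcal/mol. In this class, with 65 steps counted, the median shift is -3.8 kcal/mol, with eight of ten between -4.2 kcal/mol and -3.1 kcal/mol; this step is among those counted and lies inside that span. As to a further step of the class, the reaction energy at ωB97M-V/def2-TZVP is estimated as the one at M06-2X/def2-TZVP less 3.8 kcal/mol; 0.7 kcal/mol is the margin (how far that span reaches from its median); it is the shift's spread that the margin measures: how near either level comes to the true value is another matter. On this step -55.2 kcal/mol less 3.8 kcal/mol gives -59.0 kcal/mol, which is the value computed at ωB97M-V/def2-TZVP to the tenth; if the 3.8 kcal/mol is left out, the gap comes to 3.8 kcal/mol.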